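`FC(F)[C:8](=[CH2:2])[N-:7][N+:5]#[C:9]c1ccccc1>>FC(F)[C:8]1=[N:7][N:5]=[C:9](c2ccccc2)[CH2:2]1`

`CO[C:8](=[CH2:2])[N-:7][N+:5]#[C:9]c1ccccc1>>CO[C:8]1=[N:7][N:5]=[C:9](c2ccccc2)[CH2:2]1`

Each of the two reactions drawn here, read from left to right, is a 1,5-electrocyclisation of an N-vinyl nitrile imine.

The same five-atom chain reacts in both the difluoromethyl member and the methoxy member: C2, C8, N7, N5 and C9, in that order along the molecule. At one end C2 is a terminal methylene carbon, double-bonded to C8. At the other end C9 carries a phenyl ring and is triple-bonded to N5. N5 bears the formal positive charge and N7 the formal negative charge. One new bond forms, C9-C2, and it joins the two ends of the chain into a five-membered ring. No bond breaks as drawn. The rest is a shift of bond orders along the chain: C8-C2 drops to a single bond, N7-C8 rises to a double bond, and C9-N5 goes from triple to double. The formal charges are gone in the drawn products. The one change between the members is the group on C8: difluoromethyl, attached through its carbon, in one, and methoxy, attached through its oxygen, in the other. C8 takes part in no new bond itself, yet it is one of the reacting atoms and stands next to C2, which gains the new bond. Each product is a neutral five-membered ring with two adjacent nitrogens, N5 and N7, a methylene ring member at C2, phenyl on C9 and the group still on C8.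

Both kinds of energy rest on the geometries computed at B3LYP-D3(BJ)/def2-SVP, and the harmonic frequencies are computed there too; all barriers here come from one level, B3LYP-D3(BJ)/def2-SVP, in the gas phase; a barrier means, for both members, the height above the reactant at its lowest located minimum; which barrier is the lower is said only for gaps over 1.0 kcal/mol; 298.15 K and 1 atm, ideal gas, are the conditions of the free energies.

The barriers in electronic energy are 18.2 kcal/mol for the difluoromethyl member and 13.4 kcal/mol for the methoxy member: the methoxy member has the lower barrier, by 4.8 kcal/mol.

In free energy the calculation gives 18.8 kcal/mol for the difluoromethyl member and 15.0 kcal/mol for the methoxy member: the methoxy member has the lower barrier, by 3.8 kcal/mol.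

Going from electronic energy to free energy, the barrier of the difluoromethyl member moves by +0.6 kcal/mol, that of the methoxy member by +1.6 kcal/mol; the methoxy member's barrier less the difluoromethyl member's makes a gap of -4.8 kcal/mol before the change and of -3.8 kcal/mol after, a move of 1.0 kcal/mol.

Taking the counted pairs of the class together, 86 pairs of 59 reactions, 0.7 kcal/mol is the median size of a barrier's move and 0.4 kcal/mol that of a gap's; eight of ten gaps move by 0.6 kcal/mol or less; the order that is called in electronic energy, in 41 pairs, stands in free energy in 30, is turned round in none and is too close to call in 11; this pair is among those counted.

Where a further pair of the class comes in, the estimate of the gap in free energy is the gap in electronic energy, to within 0.6 kcal/mol in eight cases of ten; a single barrier moves further, though by less than twice as much: 0.7 kcal/mol in the median against 0.4 kcal/mol; these numbers are on the change of the kind of energy alone, not on how true the harmonic treatment is.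

For this pair the gap's move is 1.0 kcal/mol: beyond the 0.6 kcal/mol that covers eight cases of ten; and the order stands: the lower barrier is the methoxy member's in electronic energy and in free energy.

How often such an estimate holds was counted on some computed cases of the class; for further cases it may hold less often.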